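What is actually on this molecule before anything moves? In `c1ccc([C:4]([CH2:6][O:7][CH:9]=[CH2:8])=[CH2:2])nc1` the central carbon C4 carries a pyridyl group, joined through the ring carbon next to the ring nitrogen. C4 also holds the methylene end C2 by a double bond and the methylene C6 by a single bond. C6 is bonded to the ether oxygen O7, and O7 to the vinyl group made of C9 and C8. The two outer carbons, C2 and C8, bear no substituent at all, and the pyridyl group stands on the middle atom of the chain C2, C4, C6.

What must change to reach the product? The whole change is `c1ccc([C:4]([CH2:6][O:7][CH:9]=[CH2:8])=[CH2:2])nc1>>c1ccc([C:4](=[CH2:6])[CH2:2][CH2:8][CH:9]=[O:7])nc1`. C8-C2 forms and O7-C6 breaks. C9-O7 rises to a double bond and C6-C4 rises to a double bond, while C8-C9 and C4-C2 each drop to a single bond. The reacting atoms C2, C4, C6, O7, C9 and C8 form a ring of six atoms at the transition state. Where, then, is the fork? The two paths change the same bonds and differ in name alone: one goes through a boat transition state, the other through a chair.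

What can be said from the structures alone? The forecaster reasoned that bare ends at C2 and C8 would leave the difference to the six-atom array itself. It argued that the chair would keep the two partial bonds staggered, and that the boat would eclipse them. The pyridyl group on C4 was expected to lower both barriers roughly equally. The forecaster thought that the ring might give the boat a small extra stabilisation, and that this would only trim the preference. The forecaster expected that the chair path would lie below the boat path, and it guessed a size for the gap.

Energies are given in electronic energy at ωB97M-V/def2-TZVP//B3LYP-D3(BJ)/def2-SVP in the gas phase, unless something else is named, and a barrier is counted from the reactant at its lowest located minimum. On the order of the two paths, the blind forecast that the chair path would have the lower barrier holds: the barrier in electronic energy above the reactant at its lowest located minimum at ωB97M-V/def2-TZVP//B3LYP-D3(BJ)/def2-SVP in the gas phase on the boat path, 36.0 kcal/mol, is higher than that on the chair path, 31.3 kcal/mol. The blind forecast of 5.0 kcal/mol for the gap by which the chair path would lie below the other, both barriers taken in electronic energy above the reactant at its lowest located minimum at ωB97M-V/def2-TZVP//B3LYP-D3(BJ)/def2-SVP in the gas phase, came out 0.3 kcal/mol too large, which counts as a hit.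

What exactly separates the two barriers? The barrier in electronic energy above the reactant at its lowest located minimum at ωB97M-V/def2-TZVP//B3LYP-D3(BJ)/def2-SVP in the gas phase of the chair path lies 4.7 kcal/mol below that of the boat path. The chair path is favoured over the boat path, of the paths computed.

Could the end point of each path hold the difference? Both paths end in `C=C(CCC=O)c1ccccn1`. The reaction energy in electronic energy between the separate, relaxed molecules of the two sides at ωB97M-V/def2-TZVP//B3LYP-D3(BJ)/def2-SVP in the gas phase on the boat path, -17.5 kcal/mol, and that on the chair path, -17.5 kcal/mol, are about the same.

A gap in energy does not tell us where in the structures it sits, and for that the two transition states have to be inspected. Any talk of how far a bond has come needs its measure defined: charges are IAO charges and bond orders are Wiberg bond orders in the IAO basis, at B3LYP-D3(BJ)/def2-SVP. Where does each transition state stand along its path? The transition state is central in both paths.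

Which quantities can be set aside at once, before looking for a contrast? The two paths are about the same in the share of its change in bond order that C8-C2 has made, the charge on O7, the charge on C6 and the charge on C2, all at the transition state.

That leaves the carbon-oxygen bond that breaks, the one place among the bonds where the two paths can be told apart. The share of its change in bond order that O7-C6 has made at the boat transition state, 55%, is larger than that at the chair transition state, 46%. Inside the boat, how do the forming and the breaking bond stand to one another? O7-C6 is further along than C8-C2 at the boat transition state.

One atom remains to be asked about, the outer vinyl carbon that takes up the new bond. In the optimised structures, the charge on C8 at the chair transition state, -0.31 e, is more positive than that at the boat transition state, -0.34 e.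

One check is left: the same two barriers at the level used for the geometries. In the calculation, the barrier in electronic energy above the reactant at its lowest located minimum at B3LYP-D3(BJ)/def2-SVP in the gas phase on the chair path, 27.8 kcal/mol, is lower than that on the boat path, 31.2 kcal/mol.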